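What sits on the reacting atoms of `[CH:9]#[N+:4][S-:8].FC(F)(F)[N:7]=[CH2:2]>>FC(F)(F)[N:7]1[S:8][N:4]=[CH:9][CH2:2]1`? C9 bears one hydrogen and C2 bears two, N7 bears a trifluoromethyl group, and S8 is a terminal atom bonded only to N4.

The step drawn here, read from left to right, is a 1,3-dipolar cycloaddition of a nitrile sulfide to an imine. This way round is one of two ways in which these two partners could add; calculation alone does not settle which way such partners take in an experiment.

What are the two molecules on the left? The nitrile sulfide `[CH:9]#[N+:4][S-:8]` is a three-atom chain of C9, N4 and S8, with a triple bond drawn between C9 and N4, a formal positive charge on N4 and a formal negative charge on S8. The imine `FC(F)(F)[N:7]=[CH2:2]` has a double bond drawn between N7 and C2, and C2 is its methylene end.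

And the right side? The product `FC(F)(F)[N:7]1[S:8][N:4]=[CH:9][CH2:2]1` is a neutral five-membered ring of N7, S8, N4, C9 and C2.

Which bonds are new, and which are gone? C9-C2 forms and S8-N7 forms; these two new bonds close the ring, and no bond is gone. C9-N4 drops to a double bond, and C2-N7 drops to a single bond.

A reaction energy is the difference between the separate, relaxed molecules of the two sides; one set of geometries, optimised at B3LYP-D3(BJ)/def2-SVP, serves both levels; the energies are electronic, in the gas phase. This step's reaction energy is -33.9 kcal/mol at B3LYP-D3(BJ)/def2-SVP and -42.0 kcal/mol at ωB97M-V/def2-TZVP; that is a shift of -8.1 kcal/mol. In this class, with 69 steps counted, shifts run from -6.8 kcal/mol to -4.4 kcal/mol in eight cases of ten, with a median of -5.4 kcal/mol; not among those counted, this step lies under that span. With a further step of this class in hand, take 5.4 kcal/mol off its reaction energy at B3LYP-D3(BJ)/def2-SVP to estimate the one at ωB97M-V/def2-TZVP, allowing 1.4 kcal/mol, that span's farthest reach from its median; what the margin covers is the shift's spread among the counted steps, not the error of either level. Applied to this step, the rule turns -33.9 kcal/mol into -39.3 kcal/mol (less 5.4 kcal/mol); the value computed at ωB97M-V/def2-TZVP is -42.0 kcal/mol; the difference, 2.7 kcal/mol, is outside the margin.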